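The bonds to be made and broken are named by the labels of `CC[CH:2](CC)[CH2:4][S@+:8](C)[CH2-:1]>>C[S:8][CH3:1].CC[C:2](CC)=[CH2:4]`: H2-C1 forms, while H2-C2 and C4-S8 break.

As drawn, from left to right, this step is an alpha',beta elimination of a free sulfonium ylide over five centres, the ylide carbon taking the beta hydrogen, giving an alkene and a sulfide.

The reactant, `[CH2-:1][S@@+:8](C)[CH2:4][CH:2](CC)CC`, is a sulfonium ylide. Its sulfur, S8, carries the formal positive charge and is bonded to three carbons: a methyl group, the methylene C4 and the methylene C1, which carries the formal negative charge. C4 is bonded to C2, and C2 bears two ethyl groups and H2. The atoms C1, S8, C4, C2 and H2 therefore make up a connected chain in that sequence. The product side holds two neutral molecules. One is the sulfide `C[S:8][CH3:1]`, dimethyl sulfide, in which the former H2 stands on C1. The other is the alkene `[CH2:4]=[C:2](CC)CC`. In it, C2-C4 rises to a double bond, with C4 as the methylene end and both ethyl groups on C2.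

Electronic energies in the gas phase are used throughout; a reaction energy is the difference between the separate, relaxed molecules of the two sides; the two levels differ in how the energy is computed, not in the structures: the geometries are those of B3LYP-D3(BJ)/def2-SVP.

From B3LYP-D3(BJ)/def2-SVP to ωB97M-V/def2-TZVP this step's reaction energy goes from -33.4 kcal/mol to -30.0 kcal/mol: the reaction energy shifts by +3.4 kcal/mol.

In this class, with 62 steps counted, the same change of level shifts the reaction energy by +2.9 kcal/mol in the median, by +0.6 kcal/mol to +4.4 kcal/mol in eight of ten; this step, one of those counted, lies inside that span.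

As to a further step of the class, its reaction energy at B3LYP-D3(BJ)/def2-SVP plus 2.9 kcal/mol stands for the one at ωB97M-V/def2-TZVP, allowing 2.3 kcal/mol, as far as that span reaches from the median; such a margin covers the move from one level to the other and says nothing of the error left at the second; in this class the margin exceeds half of the median shift (2.3 kcal/mol against 2.9 kcal/mol): eight of ten counted steps shift the same way, by anything from +0.6 kcal/mol to +4.4 kcal/mol, so the rule gives the direction rather than the size.

Applied to this step, the rule turns -33.4 kcal/mol into -30.5 kcal/mol (plus 2.9 kcal/mol); the calculation at ωB97M-V/def2-TZVP has -30.0 kcal/mol, a gap of 0.5 kcal/mol, inside the margin; if the 2.9 kcal/mol is left out, the gap comes to 3.4 kcal/mol.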